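`N#C[C:2]1=[C:8](C(F)(F)F)[C@@H:3]2O[C@H:4]1[CH:1]=[CH:6]2`

The cyano group sits on C2. The trifluoromethyl group sits on C8. C2 and C8 share the substituted double bond. C3 and C4 stand next to them as the bridgehead carbons, and the oxygen bridge links those two. The other double bond joins C1 and C6.

I write the step out: `N#C[C:2]1=[C:8](C(F)(F)F)[C@@H:3]2O[C@H:4]1[CH:1]=[CH:6]2>>N#C[c:2]1[c:8](C(F)(F)F)[cH:3]o[cH:4]1.[CH:6]#[CH:1]`

The step drawn here, read from left to right, is a retro-Diels-Alder loss of an alkyne from a 7-oxanorbornadiene to a furan.

Two bonds break, C3-C6 and C4-C1. The fragment made of C1 and C6 leaves with a triple bond. The rest stays behind as `N#Cc1cocc1C(F)(F)F`.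

What should that cost? The forecaster reasoned that trading two sigma bonds for two extra pi bonds would be a net loss in bond energy. It argued that forming the furan ring should pay back some of that cost. The forecaster judged that the step should still end uphill. The forecaster assumed that the cyano and trifluoromethyl groups would add a small extra stabilization of the product. It reasoned that the barrier would be the forward addition's barrier stacked on top of that uphill reaction energy. The forecaster expected the two groups to lower the barrier slightly at most.

I need a convention before I take any number.

Unless something else is named, an energy here is an electronic energy at ωB97M-V/def2-TZVP on geometries from B3LYP-D3(BJ)/def2-SVP in the gas phase, and a barrier is counted from the reactant at its lowest located minimum.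

For the bare climb, the calculation gives a barrier in electronic energy above the reactant at its lowest located minimum at ωB97M-V/def2-TZVP//B3LYP-D3(BJ)/def2-SVP in the gas phase that comes to 42.3 kcal/mol.

The blind forecast of 40.0 kcal/mol for the barrier in electronic energy above the reactant at its lowest located minimum at ωB97M-V/def2-TZVP//B3LYP-D3(BJ)/def2-SVP in the gas phase came out 2.3 kcal/mol too low.

I stay at the same saddle point and change the kind of energy, one term at a time. Zero-point energy comes next, and with it I have a barrier in electronic energy with zero-point energy above the reactant at its lowest located minimum at ωB97M-V/def2-TZVP//B3LYP-D3(BJ)/def2-SVP in the gas phase that comes to 39.0 kcal/mol.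

The enthalpy of activation is the heat content of the saddle point minus that of the reactant, with zero-point and thermal vibrational energy counted in.

I write down a barrier in enthalpy above the reactant at its lowest located minimum at ωB97M-V/def2-TZVP//B3LYP-D3(BJ)/def2-SVP in the gas phase that comes to 39.6 kcal/mol.

The harmonic treatment brings in the free energy, and I note a barrier in free energy (harmonic, 1 atm) above the reactant at its lowest located minimum at ωB97M-V/def2-TZVP//B3LYP-D3(BJ)/def2-SVP in the gas phase that comes to 38.3 kcal/mol.

With the low modes after Grimme I get a barrier in free energy (low modes after Grimme, 1 atm) above the reactant at its lowest located minimum at ωB97M-V/def2-TZVP//B3LYP-D3(BJ)/def2-SVP in the gas phase that comes to 38.4 kcal/mol.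

Now I change the standard state. The harmonic treatment gives a barrier in free energy (harmonic, 1 M) above the reactant at its lowest located minimum at ωB97M-V/def2-TZVP//B3LYP-D3(BJ)/def2-SVP in the gas phase that comes to 38.3 kcal/mol, and the Grimme treatment gives a barrier in free energy (low modes after Grimme, 1 M) above the reactant at its lowest located minimum at ωB97M-V/def2-TZVP//B3LYP-D3(BJ)/def2-SVP in the gas phase that comes to 38.4 kcal/mol.

Next I settle the zero. The minimum at the reactant end of the path is a starting point of its own. Counted from it, I have a barrier in electronic energy above the minimum at the reactant end of the path at ωB97M-V/def2-TZVP//B3LYP-D3(BJ)/def2-SVP in the gas phase that comes to 42.3 kcal/mol.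

Where does the step lead?

The path closes with a reaction energy of 11.6 kcal/mol in electronic energy between the minima at the two ends of the path at B3LYP-D3(BJ)/def2-SVP in the gas phase.

I also note a reaction energy of 13.7 kcal/mol in electronic energy between the minima at the two ends of the path at ωB97M-V/def2-TZVP//B3LYP-D3(BJ)/def2-SVP in the gas phase.

I finish with a reaction energy of 16.6 kcal/mol in electronic energy between the separate, relaxed molecules of the two sides at ωB97M-V/def2-TZVP//B3LYP-D3(BJ)/def2-SVP in the gas phase.

The blind forecast of 13.0 kcal/mol for the reaction energy in electronic energy between the separate, relaxed molecules of the two sides at ωB97M-V/def2-TZVP//B3LYP-D3(BJ)/def2-SVP in the gas phase came out 3.6 kcal/mol too low.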